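Question: for the step `C[Si](C)(C)Oc1cc[c:3](-[c:6]2[n:9][o:5][c:4](=O)[o:7]2)cc1>>C[Si](C)(C)Oc1cc[c:3]([N:9]=[C:6]=[O:7])cc1.O=[C:4]=[O:5]`, how high is the barrier at each level of theory, and how far does the number differ from level to level?

Three bonds have to break and one has to form: C3-C6, N9-O5 and C4-O7 break, and C3-N9 forms. Beside these, C6-O7 rises to a double bond and O5-C4 rises to a double bond. The reactant `C[Si](C)(C)Oc1cc[c:3](-[c:6]2[n:9][o:5][c:4](=O)[o:7]2)cc1` is a benzene ring with a trimethylsilyl ether group in the para position to a five-membered ring of two carbons, two oxygens and one nitrogen. In the labelled drawing, C3 of the benzene ring is bonded to C6. N9 stands between C6 and O5, and O7 stands between C6 and C4, which also bears the carbonyl oxygen. C4 and O5 leave with that carbonyl oxygen as `O=C=O`. C3 ends on N9, and N9 and O7 stay on C6 in `C[Si](C)(C)Oc1ccc(N=C=O)cc1`.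

As drawn, from left to right, this step is a loss of carbon dioxide from a dioxazolone to an isocyanate (the Lossen type).

Three questions are open. How far does each other level shift the barrier on the same geometries? How high is the barrier at each level? What reaction energy does each level give?

The saddle point and the minima on both sides were optimised at B3LYP-D3(BJ)/def2-SVP in the gas phase, and every other level is a single point on those geometries. Energies are given in electronic energy at B3LYP-D3(BJ)/def2-SVP in the gas phase, unless something else is named, and a barrier is counted from the reactant at its lowest located minimum.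

Start with the level whose name stands closest to that of the geometry's own level. Set against B3LYP-D3(BJ)/def2-SVP, B3LYP/6-31G(d)//B3LYP-D3(BJ)/def2-SVP moves the barrier, counted from the reactant at its lowest located minimum, by 1.0 kcal/mol, which counts as about the same, both in electronic energy in the gas phase. The remaining three levels share one basis set among themselves, and they can be taken one functional after another. For the first of these, set against B3LYP-D3(BJ)/def2-SVP, PBE0-D3(BJ)/def2-TZVP//B3LYP-D3(BJ)/def2-SVP raises the barrier, counted from the reactant at its lowest located minimum, by 4.3 kcal/mol, both in electronic energy in the gas phase. For the second, set against B3LYP-D3(BJ)/def2-SVP, ωB97M-V/def2-TZVP//B3LYP-D3(BJ)/def2-SVP raises the barrier, counted from the reactant at its lowest located minimum, by 3.4 kcal/mol, both in electronic energy in the gas phase. For the third, set against B3LYP-D3(BJ)/def2-SVP, ωB97X-D/def2-TZVP//B3LYP-D3(BJ)/def2-SVP raises the barrier, counted from the reactant at its lowest located minimum, by 4.2 kcal/mol, both in electronic energy in the gas phase.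

Now the barriers themselves, in the same order of levels, with the geometry's own level at the head of the list. In the calculation, the barrier in electronic energy above the reactant at its lowest located minimum in the gas phase, always with the saddle point and the minima on both sides as optimised at B3LYP-D3(BJ)/def2-SVP, comes to 41.3 kcal/mol at B3LYP-D3(BJ)/def2-SVP, 40.3 kcal/mol at B3LYP/6-31G(d), 45.6 kcal/mol at PBE0-D3(BJ)/def2-TZVP, 44.7 kcal/mol at ωB97M-V/def2-TZVP and 45.5 kcal/mol at ωB97X-D/def2-TZVP.

The reaction energies remain, taken between the reactant and the two products, `C[Si](C)(C)Oc1ccc(N=C=O)cc1` and `O=C=O`. For these the calculation begins with a reaction energy of -38.8 kcal/mol in electronic energy between the separate, relaxed molecules of the two sides at B3LYP-D3(BJ)/def2-SVP in the gas phase. Then comes a reaction energy of -37.2 kcal/mol in electronic energy between the separate, relaxed molecules of the two sides at B3LYP/6-31G(d)//B3LYP-D3(BJ)/def2-SVP in the gas phase. The three levels that share a basis set close the series. The first of them has a reaction energy of -34.5 kcal/mol in electronic energy between the separate, relaxed molecules of the two sides at PBE0-D3(BJ)/def2-TZVP//B3LYP-D3(BJ)/def2-SVP in the gas phase. The second has a reaction energy of -35.9 kcal/mol in electronic energy between the separate, relaxed molecules of the two sides at ωB97M-V/def2-TZVP//B3LYP-D3(BJ)/def2-SVP in the gas phase. The third has a reaction energy of -40.3 kcal/mol in electronic energy between the separate, relaxed molecules of the two sides at ωB97X-D/def2-TZVP//B3LYP-D3(BJ)/def2-SVP in the gas phase.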